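The ring of atoms in which the bonds change belongs to this step: `CO/[CH:9]=[CH:8]\[CH:7]=[CH2:5].N#C[C:2]#[CH:3]>>CO[C@@H:9]1[CH:8]=[CH:7][CH2:5][C:2](C#N)=[CH:3]1`. At the saddle point the reacting atoms C5, C7, C8, C9, C3 and C2 form a ring of six atoms.

As drawn, from left to right, this step is a Diels-Alder reaction with an alkyne as the dienophile.

Which bonds must change? Two bonds form: C5-C2 and C9-C3. C7-C8 rises to a double bond. C5-C7 and C8-C9 drop to single bonds. C2-C3 is a triple bond in `[CH:3]#[C:2]C#N` and a double bond in `CO[C@@H:9]1[CH:8]=[CH:7][CH2:5][C:2](C#N)=[CH:3]1`. The methoxy group stands on C9, and the cyano group stands on C2.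

Where was this saddle point found? It was optimised at B3LYP-D3(BJ)/def2-SVP, in gas phase, and so were the minima on both sides. Every other level here is a single point on those geometries. Two questions are open. How high is the barrier at the geometry's own level? And how far does that number differ at the other levels?

Take the geometry's own level. Unless something else is named, barriers are counted from the separated molecules and given in electronic energy, in the gas phase, at B3LYP-D3(BJ)/def2-SVP. The calculation gives a barrier of 16.2 kcal/mol in electronic energy above the separated molecules at B3LYP-D3(BJ)/def2-SVP in the gas phase. Between the two ends of the step stands a -61.1 kcal/mol reaction energy in electronic energy between the separate, relaxed molecules of the two sides at B3LYP-D3(BJ)/def2-SVP in the gas phase.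

Five single points remain, and their names fall into two families, three levels in the first and two in the second. What does the opening member of the first family say?

On those geometries the step has a barrier of 18.4 kcal/mol in electronic energy above the separated molecules at M06-2X/6-31G(d)//B3LYP-D3(BJ)/def2-SVP in the gas phase. For the whole step there is a -65.7 kcal/mol reaction energy in electronic energy between the separate, relaxed molecules of the two sides at M06-2X/6-31G(d)//B3LYP-D3(BJ)/def2-SVP in the gas phase. With B3LYP-D3(BJ)/def2-SVP as the reference, M06-2X/6-31G(d)//B3LYP-D3(BJ)/def2-SVP gives a barrier, counted from the separated molecules, that is 2.2 kcal/mol higher, in electronic energy in the gas phase.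

What happens with the next basis set in that family? Here the step has a barrier of 20.2 kcal/mol in electronic energy above the separated molecules at M06-2X/6-311+G(d,p)//B3LYP-D3(BJ)/def2-SVP in the gas phase. Its two ends stand at a -61.2 kcal/mol reaction energy in electronic energy between the separate, relaxed molecules of the two sides at M06-2X/6-311+G(d,p)//B3LYP-D3(BJ)/def2-SVP in the gas phase. With B3LYP-D3(BJ)/def2-SVP as the reference, M06-2X/6-311+G(d,p)//B3LYP-D3(BJ)/def2-SVP gives a barrier, counted from the separated molecules, that is 4.0 kcal/mol higher, in electronic energy in the gas phase.

The third basis set of the family is still to come. On the same geometries the step now has a barrier of 21.6 kcal/mol in electronic energy above the separated molecules at M06-2X/def2-TZVP//B3LYP-D3(BJ)/def2-SVP in the gas phase. The whole step comes to a -59.9 kcal/mol reaction energy in electronic energy between the separate, relaxed molecules of the two sides at M06-2X/def2-TZVP//B3LYP-D3(BJ)/def2-SVP in the gas phase. With B3LYP-D3(BJ)/def2-SVP as the reference, M06-2X/def2-TZVP//B3LYP-D3(BJ)/def2-SVP gives a barrier, counted from the separated molecules, that is 5.4 kcal/mol higher, in electronic energy in the gas phase.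

How do the numbers stand in the second family, beginning with the basis set of the geometry? On the same geometries the step has a barrier of 20.4 kcal/mol in electronic energy above the separated molecules at ωB97X-D/def2-SVP//B3LYP-D3(BJ)/def2-SVP in the gas phase. Between its two ends stands a -68.0 kcal/mol reaction energy in electronic energy between the separate, relaxed molecules of the two sides at ωB97X-D/def2-SVP//B3LYP-D3(BJ)/def2-SVP in the gas phase. With B3LYP-D3(BJ)/def2-SVP as the reference, ωB97X-D/def2-SVP//B3LYP-D3(BJ)/def2-SVP gives a barrier, counted from the separated molecules, that is 4.2 kcal/mol higher, in electronic energy in the gas phase.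

One level is left, and what does it give on those geometries? The step here has a barrier of 22.1 kcal/mol in electronic energy above the separated molecules at ωB97X-D/6-311+G(d,p)//B3LYP-D3(BJ)/def2-SVP in the gas phase. Its two ends stand at a -63.7 kcal/mol reaction energy in electronic energy between the separate, relaxed molecules of the two sides at ωB97X-D/6-311+G(d,p)//B3LYP-D3(BJ)/def2-SVP in the gas phase. With B3LYP-D3(BJ)/def2-SVP as the reference, ωB97X-D/6-311+G(d,p)//B3LYP-D3(BJ)/def2-SVP gives a barrier, counted from the separated molecules, that is 5.9 kcal/mol higher, in electronic energy in the gas phase.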